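`CCOC(=O)[C:9]1=[C:7](C)[CH2:3][S@@:5](=O)[O:6][CH2:1]1>>CCOC(=O)[C:9]([C:7](C)=[CH2:3])=[CH2:1].O=[S:5]=[O:6]`

`COC(=O)[C:9]1=[C:7](C)[CH2:3][S@@:5](=O)[O:6][CH2:1]1>>COC(=O)[C:9]([C:7](C)=[CH2:3])=[CH2:1].O=[S:5]=[O:6]`

As drawn, from left to right, either reaction is a retro-hetero-Diels-Alder loss of sulfur dioxide from a sultine to a diene.

The ethoxycarbonyl member and the methoxycarbonyl member differ at one place: the ester group on C9 ends in an ethyl group in the ethoxycarbonyl member and in a methyl group in the methoxycarbonyl member. Each reactant is a six-membered ring running through C9, C7, C3, S5, O6 and C1. C9 and C7 are joined by the ring's carbon-carbon double bond, and C7 bears a methyl group. C3 and C1 are methylene carbons. S5 is bonded to C3 and O6 and carries a further oxygen outside the ring. In both reactions, C3-S5 and C1-O6 break, which opens the ring into two fragments. No bond joins atoms that were apart in the reactant. C3-C7 rises to a double bond, and C9-C1 rises to a double bond. C7-C9 drops to a single bond. O6-S5 rises to a double bond. The ester group stands on C9, an atom that keeps its three neighbours and is bonded to C1, a carbon whose bond to O6 breaks. The alkyl end that differs is attached to the ester oxygen, beyond the carbonyl carbon. The products are sulfur dioxide, built from S5 and its two oxygens, and a diene with methylene ends at C3 and C1, which keeps the methyl group on C7 and the ester group on C9.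

Both media use one set of geometries, optimised in the gas phase; a gap is called only where it is larger than 1.0 kcal/mol; both members' barriers are counted from the reactant at its lowest located minimum; the numbers compared are electronic energies at B3LYP-D3(BJ)/def2-SVP.

For the ethoxycarbonyl member the barrier in the gas phase is 19.1 kcal/mol, for the methoxycarbonyl member it is 17.4 kcal/mol: the methoxycarbonyl member has the lower barrier, by 1.7 kcal/mol.

In a conductor-like polarizable continuum model of acetonitrile the barrier is 19.6 kcal/mol for the ethoxycarbonyl member and 18.6 kcal/mol for the methoxycarbonyl member; with 1.0 kcal/mol between the two, the barriers are too close to call.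

The change from the gas phase to the conductor-like model of acetonitrile moves the ethoxycarbonyl member's barrier by +0.5 kcal/mol and the methoxycarbonyl member's by +1.2 kcal/mol; taken as the methoxycarbonyl member's barrier less the ethoxycarbonyl member's, the gap is -1.7 kcal/mol in the gas phase and -1.0 kcal/mol in the conductor-like model of acetonitrile, a move of 0.7 kcal/mol.

Taking the counted pairs of the class together, 289 pairs of 249 reactions, the median size of a barrier's move is 0.5 kcal/mol, that of a gap's move 0.4 kcal/mol; 0.9 kcal/mol or less is the move of eight gaps in ten; 148 of the pairs have a gap that is called in the gas phase: in the conductor-like model of acetonitrile the order is kept in 124 of these, turned round in none and too close to call in 24; this pair is one of those counted.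

Should a further pair of this class come up, the gap in the gas phase carries over to the conductor-like model of acetonitrile as it is, within 0.9 kcal/mol in eight cases of ten; the barriers themselves move somewhat further: 0.5 kcal/mol in the median against 0.4 kcal/mol, less than twice as far; how true the continuum model is lies outside these numbers.

Worked on this pair: a move of 0.7 kcal/mol, within the allowance of 0.9 kcal/mol; and the order that is called in the gas phase cannot be called in the conductor-like model of acetonitrile.

How often such an estimate holds was counted on some computed cases of the class; for further cases it may hold less often.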